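`N[CH:7]([CH3:6])[CH:5](O)[C:8](=O)O`

The bonds to be made and broken sit among the labelled carbons C5, C6, C7 and C8 of `N[CH:7]([CH3:6])[CH:5](O)[C:8](=O)O>>N/[CH:7]=[CH:5]/O.O=[C:8](O)[CH3:6]`. What changes in this step is this: a carbon-carbon bond forms, two carbon-carbon bonds break and a carbon-carbon single bond becomes a double bond; the class of this step holds steps that start from one molecule, taken from two public data sets and computed anew, that share one pattern of such changes with it. Membership goes by the changing bonds and by which of them share an atom, not by what else the molecule bears; the largest member has 10 non-hydrogen atoms.

The starting material is a four-carbon acid: a straight chain with one substituent on each of its two middle carbons. C6 is the methyl carbon at one end. It is attached to C7, which bears the amino group and one hydrogen. C7 is attached to C5, which bears a hydroxyl group and one hydrogen. C5 is attached to C8, the carboxylic acid carbon with its carbonyl oxygen and its own hydroxyl group. C7-C6 breaks, and that takes the methyl carbon off one end of the chain. C5-C8 breaks, and that takes the acid carbon off the other end. C6-C8 forms, a new bond between those two freed carbons, and C5-C7 rises to a double bond. At the saddle point the reacting atoms C5, C7, C6 and C8 form a ring of four atoms. The step gives two molecules. One is acetic acid, with C8 now bearing the methyl carbon C6. The other is a two-carbon alkene, drawn trans, with the amino group on C7, the hydroxyl group on C5 and one hydrogen on each.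

In this class one molecule passes through the saddle point; its barriers here are measured from the minimum at the reactant end of the path, at B3LYP-D3(BJ)/def2-SVP, on that level's own geometries and harmonic frequencies, the gas ideal at 1 atm, 298.15 K. To the electronic barrier are added the changes in zero-point energy and thermal enthalpy and the entropy term, which is minus the temperature times the change in entropy. -2.3 kcal/mol: that is the correction of this step, whose barrier is 77.3 kcal/mol in electronic energy and 75.0 kcal/mol in free energy. The class is counted over 406 steps: their median correction is -2.1 kcal/mol, and four in five of them fall between -3.5 kcal/mol and -1.0 kcal/mol; the step told here lies inside that range. On a further step of the class take 2.1 kcal/mol off the electronic barrier and keep a margin of 1.4 kcal/mol: that held in at least four of five counted steps. Applied here the rule yields 75.2 kcal/mol, the calculation 75.0 kcal/mol; that leaves 0.2 kcal/mol, which is inside the margin.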